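Which bonds change in this step, how high is its barrier, and what margin does a further reaction of its class need? As drawn, `CC(C)(C)[C@@H:8]1[CH2:2][C:1](=O)[CH2:9]1>>CC(C)(C)[CH:8]=[CH2:9].O=[C:1]=[CH2:2]` carries a tert-butyl group on C8 and a carbonyl oxygen on C1. As drawn, from left to right, this step is a [2+2] cycloreversion of a cyclobutanone to a ketene and an alkene. The reactant is a cyclobutanone, a four-membered carbon ring that holds one ketone group. C1 is the carbonyl carbon, and its two ring neighbours, C2 and C9, are methylene carbons with two hydrogens each. C2 and C9 are both bonded to C8, the fourth ring atom, which bears one hydrogen beside the tert-butyl group. C1 and C8 thus stand across the ring from each other and share no bond, as do C2 and C9. The tert-butyl group consists of a quaternary carbon with three methyl groups, and this carbon is bonded to C8 alone among the ring atoms. The carbonyl oxygen and the methyl groups stand outside the bonds that change, and every hydrogen stays on its carbon. Two bonds break, C2-C8 and C9-C1, and these two ring bonds share no atom, so the ring opens into two fragments, C1 with C2 and C8 with C9. C2-C1 rises to a double bond: C1 now bears the oxygen and C2 as its two neighbours, and this fragment is the ketene. C8-C9 rises to a double bond: C8 now bears the tert-butyl group and one hydrogen, C9 is a methylene end, and this fragment is the alkene. Counted from the reactant at its lowest located minimum; in this class one molecule passes through the saddle point; all at B3LYP-D3(BJ)/def2-SVP, geometries and harmonic frequencies too, as an ideal gas at 298.15 K and 1 atm. The Gibbs free energy of activation is the electronic barrier plus the changes in zero-point energy and thermal enthalpy, plus the entropy term, which is minus the temperature times the change in entropy. The barrier goes from 50.4 kcal/mol in electronic energy to 48.3 kcal/mol in free energy: by -2.1 kcal/mol. By itself the entropy term is -0.2 kcal/mol: on one molecule's way to the saddle point, translation and nearly all rotation stay as they were. Four in five of 44 counted reactions of the class show a correction from -2.7 kcal/mol to -1.4 kcal/mol, median -1.9 kcal/mol; here it lies inside that range. For a further reaction of the class: its electronic barrier less 1.9 kcal/mol, margin 0.8 kcal/mol: enough in at least four of five counted reactions. 50.4 kcal/mol less 1.9 kcal/mol leaves 48.5 kcal/mol; computed: 48.3 kcal/mol; the gap, 0.2 kcal/mol, lies inside the margin.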